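On seeing `C[C@H:9]([C:2]#N)[C@H:1](N)[CH:8]=O`, the forecaster thought of a four-centre fragmentation. The structures show what has to change. In the reactant C9 carries the methyl group and the cyano carbon C2, and C1 carries the amino group and the formyl carbon C8. In the products, `C/[CH:9]=[CH:1]/N` and `N#[C:2][CH:8]=O`, C8 is bonded to C2. Between the two pictures C8-C2 forms, C1-C8 breaks, C9-C2 breaks, and C1-C9 rises to a double bond. The four reacting atoms form a ring of four.

The forecaster reasoned that a rearrangement through such a ring should be electronically disfavoured and costly. It reasoned that two strong sigma bonds would be given up for one sigma bond and one pi bond. The forecaster argued that the nitrile carbon would be poorly oriented to accept a migrating carbon. The amino group was expected to support the developing double bond, and the cyano and formyl groups were expected to take up electron density. The forecaster concluded that these polar effects would trim the barrier without making it ordinary. For the geometry, the forecaster expected the new bond to the nitrile carbon to be long at the transition state, because bonding there should develop late. The bond from C9 to the cyano carbon was expected to be stretched, though to a lesser distance than the new bond. The forecaster judged that the balance of bonds made and lost should put the transition state in the middle, and that neither change would stand out against the other.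

Bond orders (Wiberg, IAO basis) and IAO charges are ours, at B3LYP-D3(BJ)/def2-SVP on the geometries of the RGD1 data set. The saddle point and the energies are that set's own: electronic energies at B3LYP-D3/TZVP in the gas phase, each side as the set optimised it, each molecule on its own. The set assigned the saddle point to this reaction with a trained classifier, and it reports no path followed from it at a DFT level.

The geometry of the four-membered ring comes next: the calculation gives C8-C2 at 1.96 Å and C1-C8 at 1.78 Å and C9-C2 at 2.22 Å at the transition state. Among the two breaking bonds, C9-C2 at the transition state, 2.22 Å, is longer than C1-C8, 1.78 Å. The bond orders describe the same ring, with a bond order of 0.47 for C8-C2 at the transition state and a bond order of 1.22 for C1-C9. For the breaking pair, the bond order of C9-C2 at the transition state, 0.23, is smaller than that of C1-C8, 0.59. On how much of its change each bond has made: C9-C2 has made 78% of its change in bond order at the transition state, and C8-C2 has made 45% of its change in bond order. Against the forecaster's guess that neither change would stand out, the breaking of C9-C2 runs ahead of the forming of C8-C2. For the remaining bond, C1-C8 has made 38% of its change in bond order. Over the whole ring, the three forming and breaking bonds have made 53% of their change in bond order on average. The charges at the two carbons that join are given as C8 with a charge of 0.23 e and C2 with a charge of -0.14 e.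

The energies come next. The calculation gives a barrier of 75.8 kcal/mol above the reactant. For the step as a whole it gives a reaction energy that comes to 29.0 kcal/mol. For the back reaction it gives a reverse barrier of 46.8 kcal/mol above the separate products.

On the forming bond: the blind forecast of 2.05 Å for C8-C2 at the transition state is 0.09 Å longer than the calculated value and counts as a hit. On the bond from C9 to the cyano carbon: the forecast of 1.90 Å for C9-C2 is 0.32 Å shorter than the calculated value. On the position of the saddle point: the blind forecast that the transition state would be central holds: this is a central transition state. On the height: the blind forecast of 62.0 kcal/mol for the barrier lies 13.8 kcal/mol under the calculated value.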